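`[CH2:7]=[N+:6]=[N-:5].c1cc(C[C:9]#[CH:3])co1>>c1cc(C[C:9]2=[CH:3][N:5]=[N:6][CH2:7]2)co1`

`C[CH:7]=[N+:6]=[N-:5].c1cc(C[C:9]#[CH:3])co1>>C[C@@H:7]1[N:6]=[N:5][CH:3]=[C:9]1Cc1ccoc1`

Read from left to right, both reactions drawn here are of one class: each is a 1,3-dipolar cycloaddition of a diazo compound to an alkyne.

In the hydrogen member and the methyl member alike, the alkyne is the same molecule: a furan ring bears a methylene link at one of its carbons, and that link ends on C9, the inner carbon of a carbon-carbon triple bond whose outer carbon, C3, carries a hydrogen. The dipole is a chain of three atoms, C7, N6 and N5, with the positive formal charge on N6 and the negative one on N5; it is diazomethane in the hydrogen member and diazoethane in the methyl member. The same two bonds form in each: C7-C9 joins the carbon end of the dipole to the inner alkyne carbon, and N5-C3 joins its terminal nitrogen to the outer one. No bond breaks outright in the drawing. C7-N6 drops to a single bond, and C9-C3 drops to a double bond. The one change between the members sits on C7, an atom that gains a bond: the hydrogen member has two hydrogens there, and in the methyl member a methyl group takes the place of one of them. Each product is a ring of five atoms, C7, N6, N5, C3 and C9, with a nitrogen-nitrogen double bond and a carbon-carbon double bond; the methylene link to the furan stays on C9.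

No lower barrier is named where the two lie within 1.0 kcal/mol; either member's barrier starts from the separated molecules; the energies at both levels rest on the geometries optimised at B3LYP-D3(BJ)/def2-SVP; the numbers compared are electronic energies in the gas phase.

At B3LYP-D3(BJ)/def2-SVP, the hydrogen member has a barrier of 12.9 kcal/mol and the methyl member one of 10.3 kcal/mol: the two lie 2.6 kcal/mol apart, and the methyl member has the lower barrier.

The hydrogen member comes to a barrier of 16.4 kcal/mol at ωB97M-V/def2-TZVP, the methyl member to one of 13.7 kcal/mol; the methyl member's is the lower by 2.7 kcal/mol.

Between B3LYP-D3(BJ)/def2-SVP and ωB97M-V/def2-TZVP the two barriers move by +3.5 kcal/mol (the hydrogen member) and +3.4 kcal/mol (the methyl member); the gap, the methyl member's barrier less the hydrogen member's, goes from -2.6 kcal/mol to -2.7 kcal/mol: a move of 0.1 kcal/mol.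

With 327 pairs of 313 reactions of this class counted, a barrier's move has a median size of 3.5 kcal/mol, a gap's move one of 0.4 kcal/mol, and eight of ten gaps move by no more than 1.1 kcal/mol; among the 226 pairs with a called gap at B3LYP-D3(BJ)/def2-SVP the order is the same at ωB97M-V/def2-TZVP for 209, the other way round for 4 and too close to call for 13; the count holds this pair too.

With a further pair of the class in view, take the gap at B3LYP-D3(BJ)/def2-SVP as the estimate of the gap at ωB97M-V/def2-TZVP, usually to within 1.1 kcal/mol; a barrier by itself moves by 3.5 kcal/mol in the median, at least twice as far as a gap (0.4 kcal/mol); what is counted is how the change of level carries through a pair, not the error of either level.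

Here the gap moves by 0.1 kcal/mol and so lies within the 1.1 kcal/mol that eight of ten keep; the order of the two holds, with the methyl member the lower at B3LYP-D3(BJ)/def2-SVP as at ωB97M-V/def2-TZVP.

How often such an estimate holds was counted on some computed cases of the class; for further cases it may hold less often.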